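Let us start with what is drawn. The diene `[CH2:7]=[CH:8][C:1](=[CH2:3])C1CC1` carries a cyclopropyl ring on C1, an inner carbon, and its two ends, C3 and C7, are plain methylene groups. The alkyne `N#C[C:5]#[C:4]C#N` has a cyano group on each of C4 and C5. To reach `N#C[C:5]1=[C:4](C#N)[CH2:3][C:1](C2CC2)=[CH:8][CH2:7]1`, C7-C5 forms and C3-C4 forms, C8-C1 rises to a double bond, C4-C5 drops from a triple to a double bond, and C7-C8 and C1-C3 each drop to a single bond. At the saddle point the reacting atoms form a ring of six atoms.

What would one say with no computer at hand? The forecaster reasoned that the two cyano groups should make the alkyne a strong acceptor. It reasoned that the cyclopropyl group would act as a mild donor and help the match. The barrier was therefore expected to be smaller than for an alkyne with no such groups. For the reaction energy, the forecaster argued that two pi bonds would be traded for two sigma bonds in a ring that should be at ease, so a strongly negative value was expected.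

Now we need a convention: what follows is electronic energy at ωB97M-V/def2-TZVP on geometries from B3LYP-D3(BJ)/def2-SVP in the gas phase wherever nothing else is named, with each barrier counted from the separated molecules. For the saddle point the calculation finds a 13.9 kcal/mol barrier in electronic energy above the separated molecules at ωB97M-V/def2-TZVP//B3LYP-D3(BJ)/def2-SVP in the gas phase. On that height, the blind forecast of 15.0 kcal/mol for the barrier in electronic energy above the separated molecules at ωB97M-V/def2-TZVP//B3LYP-D3(BJ)/def2-SVP in the gas phase was 1.1 kcal/mol too high, which counts as a hit. The product side comes with a reaction energy of -72.6 kcal/mol in electronic energy between the separate, relaxed molecules of the two sides at ωB97M-V/def2-TZVP//B3LYP-D3(BJ)/def2-SVP in the gas phase. The blind forecast of -52.0 kcal/mol for the reaction energy in electronic energy between the separate, relaxed molecules of the two sides at ωB97M-V/def2-TZVP//B3LYP-D3(BJ)/def2-SVP in the gas phase was 20.6 kcal/mol too high.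

That same saddle point can be quoted in other kinds of energy. With the vibrations' ground level counted in, we have a 14.8 kcal/mol barrier in electronic energy with zero-point energy above the separated molecules at ωB97M-V/def2-TZVP//B3LYP-D3(BJ)/def2-SVP in the gas phase. Next on the board comes a 14.2 kcal/mol barrier in enthalpy above the separated molecules at ωB97M-V/def2-TZVP//B3LYP-D3(BJ)/def2-SVP in the gas phase. The free energy of activation is the free energy of the saddle point minus that of the starting molecules, with thermal and entropic terms included at a stated temperature and standard state. Here it is a 25.6 kcal/mol barrier in free energy (harmonic, 1 atm) above the separated molecules at ωB97M-V/def2-TZVP//B3LYP-D3(BJ)/def2-SVP in the gas phase. Treating the soft vibrations differently, we get a 26.4 kcal/mol barrier in free energy (low modes after Grimme, 1 atm) above the separated molecules at ωB97M-V/def2-TZVP//B3LYP-D3(BJ)/def2-SVP in the gas phase. Changing the standard state as well leaves us with a 24.5 kcal/mol barrier in free energy (low modes after Grimme, 1 M) above the separated molecules at ωB97M-V/def2-TZVP//B3LYP-D3(BJ)/def2-SVP in the gas phase.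

Then the method, on unchanged geometries: with the saddle point and the minima on both sides kept as optimised at B3LYP-D3(BJ)/def2-SVP, the barrier in electronic energy above the separated molecules in the gas phase comes to 8.8 kcal/mol at B3LYP-D3(BJ)/def2-SVP, 15.9 kcal/mol at B3LYP/6-31G(d), 12.6 kcal/mol at M06-2X/6-311+G(d,p), 14.6 kcal/mol at ωB97X-D/def2-TZVP and 13.9 kcal/mol at ωB97M-V/def2-TZVP. Against the geometry's own method, set against B3LYP-D3(BJ)/def2-SVP, ωB97X-D/def2-TZVP//B3LYP-D3(BJ)/def2-SVP raises the barrier, counted from the separated molecules, by 5.8 kcal/mol, both in electronic energy in the gas phase.

The surroundings come at the end. For toluene, going from the gas phase to the SMD (solvation model based on density) continuum model of toluene at B3LYP-D3(BJ)/def2-SVP, in electronic energy, lowers the barrier, counted from the separated molecules, by 1.2 kcal/mol. For acetonitrile, going from the gas phase to the SMD (solvation model based on density) continuum model of acetonitrile at B3LYP-D3(BJ)/def2-SVP, in electronic energy, lowers the barrier, counted from the separated molecules, by 3.3 kcal/mol.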